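The forecaster saw only the structures: `CC(=O)OC[C:2](=[CH2:1])[CH2:6][O:5][C:8]#[N:4]>>CC(=O)OC[C:2]([CH2:1][N:4]=[C:8]=[O:5])=[CH2:6]`. Its first thought was that an allyl group should migrate from the oxygen end of the cyanate to its nitrogen end.

I read the same drawing slowly. C6 carries O5. O5 sits on C8, and C8 is triple-bonded to N4. C1 and C6 are both methylene ends on C2, and C2 also carries a side chain that leads to the ester group. Now the changes. N4-C1 forms and O5-C6 breaks. C2-C1 drops to a single bond, and C6-C2 rises to a double bond. N4-C8 drops to a double bond, and C8-O5 rises to a double bond. The reacting atoms make a ring of six atoms: C1, C2, C6, O5, C8 and N4. I commit to that picture.

The step drawn here, read from left to right, is a [3,3]-sigmatropic rearrangement of an allylic cyanate or thiocyanate to an isocyanate or isothiocyanate.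

I follow the forecaster toward the energy now. The forecaster reasoned that the isocyanate would be considerably more stable than the cyanate. It argued that the weak and polarizable O5-C6 bond and the gain from forming the isocyanate should keep the barrier low for a sigmatropic shift. Then it turned to the geometry. The forecaster expected both partial bonds to be long at the transition state. It expected the breaking O5-C6 to be stretched from a normal single bond. It expected the forming N4-C1 to sit somewhat longer than O5-C6, since that bond should still be largely unmade. It concluded that the balanced lengths of the two partial bonds would make the transition state central.

I leave the reasoning there and open the calculation. Unless something else is named, barriers are counted from the reactant at its lowest located minimum and given in electronic energy with zero-point energy, in the gas phase, at ωB97M-V/def2-TZVP//B3LYP-D3(BJ)/def2-SVP.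

How high is the climb? The calculation gives a barrier of 18.8 kcal/mol in electronic energy with zero-point energy above the reactant at its lowest located minimum at ωB97M-V/def2-TZVP//B3LYP-D3(BJ)/def2-SVP in the gas phase. The blind forecast of 20.0 kcal/mol for the barrier in electronic energy with zero-point energy above the reactant at its lowest located minimum at ωB97M-V/def2-TZVP//B3LYP-D3(BJ)/def2-SVP in the gas phase turned out 1.2 kcal/mol too high, which counts as a hit.

Where does the step end? It ends at a -26.1 kcal/mol reaction energy in electronic energy with zero-point energy between the reactant and the product, each at its lowest located minimum at ωB97M-V/def2-TZVP//B3LYP-D3(BJ)/def2-SVP in the gas phase.

Next I go to the saddle point itself, which has a single imaginary frequency of 308i cm-1. I split that motion into its two parts. O5-C6 makes up 56% of the stretching of the two forming and breaking bonds in the imaginary mode, and N4-C1 makes up 44% of the stretching of the two forming and breaking bonds in the imaginary mode.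

I take the bond that breaks. The path begins with an O5-C6 distance of 1.47 Å at the reactant end of the path and reaches an O5-C6 distance of 1.99 Å at the transition state. The forecast of 1.98 Å for O5-C6 turned out 0.01 Å too short, which counts as a hit.

Now the bond that forms. The optimised saddle point has an N4-C1 distance of 2.42 Å. The forecast of 2.20 Å for N4-C1 turned out 0.22 Å too short. The path ends with an N4-C1 distance of 1.45 Å at the product end of the path.

Lengths are done, so I move on to the electrons. The bond orders are of Wiberg's kind, in the IAO basis and the charges are IAO charges, at B3LYP-D3(BJ)/def2-SVP.

I compare the atoms at the reactant end of the path and at the transition state. The nitrogen end carries a charge of -0.31 e on N4 at the reactant end of the path and a charge of -0.41 e on N4 at the transition state. The oxygen end carries a charge of -0.29 e on O5 at the reactant end of the path and a charge of -0.36 e on O5 at the transition state. On the allyl side, C6 has a charge of -0.05 e on C6 at the reactant end of the path and a charge of -0.10 e on C6 at the transition state. The other methylene end has a charge of -0.25 e on C1 at the reactant end of the path and a charge of -0.15 e on C1 at the transition state.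

Then I read the bonds at the saddle point. The two that change outright appear as O5-C6 with a bond order of 0.37 and N4-C1 with a bond order of 0.19. On the cyanate side I find C8-O5 with a bond order of 1.52 and N4-C8 with a bond order of 2.37. On the allyl side I find C2-C1 with a bond order of 1.56 and C6-C2 with a bond order of 1.36.

How far has each bond come? O5-C6 stands at 56% of its change in bond order, and N4-C1 stands at 19% of its change in bond order. The two forming and breaking bonds have made 38% of their change in bond order on average. The blind forecast that the transition state would be central does not hold: this is an early transition state.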